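The forecaster had the drawn structures, the list of changing bonds, the level and the medium before it; it saw no number from the calculation. The reaction as drawn is `[CH3:6][OH:5].C[C:4](C)=[N:7]c1ccc(Br)cc1>>[CH2:6]=[O:5].C[CH:4](C)[NH:7]c1ccc(Br)cc1`. The step drawn here, read from left to right, is an uncatalysed transfer of two hydrogens from an alcohol to an imine. Partner A is `[CH3:6][OH:5]`, which bears H6, O5, C6 and H5, and partner B is `C[C:4](C)=[N:7]c1ccc(Br)cc1`, which bears C4 and N7.

In partner A, H6 sits on C6 and H5 sits on O5, and these two heavy atoms are joined to each other. In partner B, C4 carries two methyl groups and is double-bonded to N7, and N7 bears a para-bromophenyl ring. Two bonds form, H6-C4 and H5-N7, and two break, H6-C6 and O5-H5. In the same step C6-O5 rises to a double bond and C4-N7 drops to a single bond.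

The forecaster pictured H6 moving from C6 to C4 as a hydride-like atom and H5 moving from O5 to N7 as a proton. It reasoned that nothing was charged and that the barrier would depend on how well the two hydrogens could migrate in concert. It reasoned that the two methyl groups on C4 would weaken the electrophilicity of that carbon and push the barrier up. It argued that the para-bromophenyl ring would make N7 a poorer proton acceptor, but that the same ring would ease hydride delivery. The forecaster judged that these effects would roughly cancel. The forecaster reasoned that removing two hydrogens from partner A should cost energy and that saturating C4-N7 should return a comparable amount. It concluded that the transition state should be central. It expected O5-H5 to be stretched at the transition state, with H6 lying roughly midway between C6 and C4 and H6-C4 still long.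

In the calculation, barriers are counted from the separated molecules; unless something else is named they are given in electronic energy, in the gas phase, at ωB97M-V/def2-TZVP//B3LYP-D3(BJ)/def2-SVP. Between the two sides of the step stands a reaction energy of 0.1 kcal/mol in electronic energy between the separate, relaxed molecules of the two sides at ωB97M-V/def2-TZVP//B3LYP-D3(BJ)/def2-SVP in the gas phase. For the climb to the saddle point, keeping the structures of the saddle point and of the minima on both sides as B3LYP-D3(BJ)/def2-SVP gave them, the barrier in electronic energy above the separated molecules in the gas phase is 19.0 kcal/mol at B3LYP-D3(BJ)/def2-SVP, 25.7 kcal/mol at B3LYP-D3(BJ)/def2-TZVP, 27.5 kcal/mol at M06-2X/6-31G(d), 23.7 kcal/mol at PBE0-D3(BJ)/def2-TZVP and 30.7 kcal/mol at ωB97M-V/def2-TZVP. The blind forecast of 38.0 kcal/mol for the barrier in electronic energy above the separated molecules at ωB97M-V/def2-TZVP//B3LYP-D3(BJ)/def2-SVP in the gas phase came out 7.3 kcal/mol too high.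

Next comes the geometry of the saddle point. On the oxygen side, the path starts with O5-H5 measuring 0.98 Å at the reactant end of the path and reaches O5-H5 measuring 1.46 Å at the transition state. The forecast of 1.15 Å for O5-H5 came out 0.31 Å too short. On the carbon side, the path ends with H6-C4 measuring 1.11 Å at the product end of the path, and the optimised structure has H6-C4 measuring 1.52 Å at the transition state. The forecast of 1.40 Å for H6-C4 came out 0.12 Å too short. The same structure also has H5-N7 measuring 1.10 Å and H6-C6 measuring 1.27 Å.

Lengths alone leave the electronic picture open. The charges are IAO charges and the bond orders are of Wiberg's kind, in the IAO basis, at B3LYP-D3(BJ)/def2-SVP. For the two hydrogens in transit, the bond order of H5-N7 at the transition state, 0.66, is larger than that of H6-C4, 0.32, and the bond order of O5-H5 at the transition state, 0.23, is smaller than that of H6-C6, 0.60. The heavy-atom framework carries a bond order of 1.33 for C6-O5 at the transition state and a bond order of 1.33 for C4-N7. For the separate partners, the gap from the HOMO of partner B to the LUMO of partner A at B3LYP-D3(BJ)/def2-SVP, 7.4 eV, is larger than the gap from the HOMO of partner A to the LUMO of partner B at B3LYP-D3(BJ)/def2-SVP, 6.4 eV. Between the partners, partner A has taken up 0.05 e of charge at the transition state and partner B has given up 0.05 e of charge at the transition state.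

The remaining question is how far the four bonds have travelled. O5-H5 stands at 72% of its change in bond order at the transition state and H5-N7 stands at 71% of its change in bond order. H6-C4 stands at 35% of its change in bond order and H6-C6 stands at 37% of its change in bond order. On average the four forming and breaking bonds stand at 54% of their change in bond order, with a synchronicity of 0.78 at the transition state. Along the path the bonds change in one stage. The blind forecast that the transition state would be central holds: the transition state is central.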